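How high is the barrier of the step `o1c(S(N)(=O)=O)cc2c1sc(c2)C[N:5](CC(C)C)CCC[CH2:3][Br:9]>>O=S(N)(c1oc2c(c1)cc(C[N+:5]1(CCC[CH2:3]1)CC(C)C)s2)=O.[Br-:9]`, and how long are N5-C3 and C3-Br9 at its transition state?

The forecaster could see these structures and the bonds that change, and it could see no number of the calculation. What happens here is a ring closure in which an amine expels bromide from its own chain. In the reactant, N5 carries an isobutyl group, a four-carbon chain with Br9 on C3, and a methylene link to the fused bicyclic ring system that bears the sulfonamide group. N5-C3 forms and C3-Br9 breaks. The product is an ammonium ion with a five-membered ring, beside a bromide anion.

The forecaster reasoned that two neutral groups would become a separated cation and anion. It expected only the ion pair's own attraction to stabilise the developing charge. It argued that this would raise the barrier. The forecaster reasoned that the chain would hold the nucleophile close. The forecaster judged that bromide would leave well and that the primary carbon C3 would be open to attack. The forecaster assumed that the closing ring would force a bent attack at some energetic cost. The forecaster inferred a single value for the barrier from this balance. The forecaster expected C3-Br9 to be stretched well beyond its normal length because the ion-pair character should demand a late departure of the bromide. It expected N5-C3 to be fairly advanced and held tight by the ring constraint.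

Energies and geometries were computed with OrbMol v2 (a neural network potential). Gas-phase electronic energy is meant, counted from the path's first minimum.

For this ring closure the calculation finds a barrier of 28.0 kcal/mol. The blind forecast of 22.0 kcal/mol for the barrier was 6.0 kcal/mol too low. Beside it stands a 4.4 kcal/mol reaction energy between the two end minima, with the products together as an ion pair. One starting conformer underlies the barrier.

Turning to the bonds, the Wiberg bond orders were computed with GFN2-xTB. The computed saddle point has a bond order of 0.36 for N5-C3 at the saddle point and a bond order of 0.52 for C3-Br9. For the breaking bond, the reactant has C3-Br9 at 1.95 Å at the reactant end of the path, and the saddle point has C3-Br9 of length 2.54 Å at the transition state. The forecast of 2.60 Å for C3-Br9 turned out 0.06 Å too long. The forming bond appears in the product with an N5-C3 separation of 1.53 Å at the product end, and the optimised saddle point shows N5-C3 of length 1.99 Å in the transition structure. The forecast of 2.05 Å for N5-C3 ended up 0.06 Å too long. The potential mimics ωB97M-V with def2-TZVPD. The uphill reaction energy belongs to the gas phase. A polar solvent stabilises the ammonium and bromide ions, and there such a ring closure runs downhill.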